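The alkene `[CH2:10]=[CH:1]COC` has a terminal double bond between C1 and C10. C10 is a methylene end; C1 bears one hydrogen and a methylene group that is linked through an oxygen to a methyl group. The partner is the peracid `C[C:6](=[O:9])[O:4][OH:8]`: the carbonyl carbon C6 carries a methyl group, the doubly bonded O9 and the singly bonded O4, and O4 is bonded to O8, which bears H8.

Which bonds must change can be read from the products, `COC[C@H:1]1[CH2:10][O:8]1` and `C[C:6](=[O:4])[OH:9]`. O8 ends up in a three-membered ring with the two former alkene carbons, so C10-O8 forms and C1-O8 forms. The bond O8-O4 breaks. H8 moves across: O8-H8 breaks and H8-O9 forms.

What would one expect of the path from the structures alone? The forecaster pictured O8 being handed to both carbons at once while the peroxide bond stretched and H8 migrated to O9. It reasoned that all five changes would belong to one transition state with no intermediate, so it expected a path in one stage.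

For the height of the climb, the forecaster argued that the ether-bearing substituent on C1 would pull electron density away a little and so should make the barrier somewhat greater than for a plain alkyl alkene. The forecaster judged the peracid to be an oxidant without activating groups, and its value for the barrier was guessed on those grounds.

On the sequence, the forecaster thought that the attack of O8 on the carbons would be the leading event. It expected the transfer of H8 to come only after the saddle point, so that C1-O8 should change before O8-H8. With the proton untransferred and the new bonds to carbon still long, the forecaster expected an early transition state, and it thought that the energy released in the reaction would point the same way.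

Now the calculation, with two conventions to fix: what follows is electronic energy at B3LYP-D3(BJ)/def2-SVP in the gas phase wherever nothing else is named, with each barrier counted from the complex of the two partners, and bond orders are Wiberg bond orders in the IAO basis.

Where does the top of the path lie, and where do the atoms around O8 stand there? In the calculation, at 43% of the stretch of the path in which the bonds change the electronic energy at B3LYP-D3(BJ)/def2-SVP in the gas phase is 18.1 kcal/mol above the complex of the two partners, with C10-O8 at 2.05 Å (bond order 0.33), C1-O8 at 2.10 Å (0.28), H8-O9 at 1.60 Å (0.17), O8-H8 at 1.02 Å (0.69), O8-O4 at 1.84 Å (0.51). On the position of that point, the blind forecast that the transition state would be early holds: judged by how far the bond changes have come, the transition state is early.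

How high is it? The climb comes out as a barrier in electronic energy above the complex of the two partners at B3LYP-D3(BJ)/def2-SVP in the gas phase that comes to 18.1 kcal/mol. A single-point energy on the same geometry yields a barrier in electronic energy above the complex of the two partners at ωB97M-V/def2-TZVP//B3LYP-D3(BJ)/def2-SVP in the gas phase that comes to 27.6 kcal/mol. The blind forecast of 18.0 kcal/mol for the barrier in electronic energy above the complex of the two partners at B3LYP-D3(BJ)/def2-SVP in the gas phase came out 0.1 kcal/mol too low, which counts as a hit.

What to look at next is H8, between O8 and O9, on the product side of the top. There, at 76% of the stretch of the path in which the bonds change the electronic energy at B3LYP-D3(BJ)/def2-SVP in the gas phase is 5.8 kcal/mol above the complex of the two partners, with C10-O8 at 1.74 Å (bond order 0.70), C1-O8 at 1.81 Å (0.62), H8-O9 at 1.42 Å (0.33), O8-H8 at 1.14 Å (0.53), O8-O4 at 2.13 Å (0.15).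

Do the bonds change one after the other? For the peroxide bond and the proton, along the path O8-H8 lags behind O8-O4, and along the path H8-O9 lags behind C10-O8. The two bonds to H8 form a pair of their own: along the path H8-O9 and O8-H8 change together.

As to C1-O8 against the proton, the blind forecast that C1-O8 would change before O8-H8 along the path has the numbers leaning its way: on the product side of the top they put C1-O8 ahead, though not by enough on every measure for a firm call.

The shape of the whole path remains: the forecast that the path would run in one stage holds: the path runs in one stage.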